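The ring of `N#CC[C@@H:3]1[CH:6]=[CH:7][CH2:2][O:1][C:5]1=O` holds six atoms: C3, C6, C7, C2, O1 and C5. C3 carries the cyanomethyl group and is joined to the carbonyl carbon C5. O1 links C5 to the methylene carbon C2, and C6 and C7 share the ring double bond.

What must change? Two bonds break, C3-C5 and C2-O1. C3-C6, C7-C2 and O1-C5 each rise to a double bond, and C6-C7 drops to a single bond. The carbon C5 departs with O1 and the carbonyl oxygen as `O=C=O`. The four carbons C3, C6, C7 and C2 remain as the diene `C=C/C=C/CC#N`.

What would one expect from these structures? The forecaster reasoned that the ring would split in a single pericyclic event. It expected the cyano group to offer no conjugation with the forming diene, since a saturated carbon would stand between them. It thought that induction should weaken C3-C5 only slightly. The barrier should then stay close to that of the unsubstituted lactone. The forecaster argued that the diene and the second carbon-oxygen pi bond of carbon dioxide should repay the two lost sigma bonds. It expected the reaction energy to run downhill.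

How high is the saddle point, then? For the numbers that answer this, what follows is electronic energy at ωB97M-V/def2-TZVP on geometries from B3LYP-D3(BJ)/def2-SVP in the gas phase wherever nothing else is named, with each barrier counted from the reactant at its lowest located minimum. The calculation finds a barrier in electronic energy above the reactant at its lowest located minimum at ωB97M-V/def2-TZVP//B3LYP-D3(BJ)/def2-SVP in the gas phase that comes to 44.1 kcal/mol. On the height of this climb, the blind forecast of 42.0 kcal/mol for the barrier in electronic energy above the reactant at its lowest located minimum at ωB97M-V/def2-TZVP//B3LYP-D3(BJ)/def2-SVP in the gas phase was 2.1 kcal/mol too low.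

Where do the two sides end up relative to each other? The fragmentation has a reaction energy in electronic energy between the separate, relaxed molecules of the two sides at ωB97M-V/def2-TZVP//B3LYP-D3(BJ)/def2-SVP in the gas phase that comes to -0.2 kcal/mol. The blind forecast of -10.0 kcal/mol for the reaction energy in electronic energy between the separate, relaxed molecules of the two sides at ωB97M-V/def2-TZVP//B3LYP-D3(BJ)/def2-SVP in the gas phase was 9.8 kcal/mol too low.

What becomes of the barrier in the other kinds of energy? The first step along this road brings a barrier in electronic energy with zero-point energy above the reactant at its lowest located minimum at ωB97M-V/def2-TZVP//B3LYP-D3(BJ)/def2-SVP in the gas phase that comes to 41.2 kcal/mol. Enthalpy comes next, as a barrier in enthalpy above the reactant at its lowest located minimum at ωB97M-V/def2-TZVP//B3LYP-D3(BJ)/def2-SVP in the gas phase that comes to 41.5 kcal/mol.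

The free energy of activation is the difference in Gibbs free energy between the saddle point and the reactant, the quantity that enters the rate constant. The harmonic treatment yields a barrier in free energy (harmonic, 1 atm) above the reactant at its lowest located minimum at ωB97M-V/def2-TZVP//B3LYP-D3(BJ)/def2-SVP in the gas phase that comes to 40.8 kcal/mol. The other standard state yields a barrier in free energy (harmonic, 1 M) above the reactant at its lowest located minimum at ωB97M-V/def2-TZVP//B3LYP-D3(BJ)/def2-SVP in the gas phase that comes to 40.8 kcal/mol. With the low modes treated apart, the calculation arrives at a barrier in free energy (low modes after Grimme, 1 atm) above the reactant at its lowest located minimum at ωB97M-V/def2-TZVP//B3LYP-D3(BJ)/def2-SVP in the gas phase that comes to 40.9 kcal/mol, and then at a barrier in free energy (low modes after Grimme, 1 M) above the reactant at its lowest located minimum at ωB97M-V/def2-TZVP//B3LYP-D3(BJ)/def2-SVP in the gas phase that comes to 40.9 kcal/mol.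

What do other levels make of the same geometries? On the geometries optimised at B3LYP-D3(BJ)/def2-SVP, the saddle point's and those of the minima on both sides, the barrier in electronic energy above the reactant at its lowest located minimum in the gas phase comes to 38.9 kcal/mol at B3LYP-D3(BJ)/def2-SVP, 41.4 kcal/mol at PBE0-D3(BJ)/def2-TZVP, 45.9 kcal/mol at ωB97X-D/def2-SVP and 44.1 kcal/mol at ωB97M-V/def2-TZVP. Set against B3LYP-D3(BJ)/def2-SVP, PBE0-D3(BJ)/def2-TZVP//B3LYP-D3(BJ)/def2-SVP raises the barrier, counted from the reactant at its lowest located minimum, by 2.6 kcal/mol, both in electronic energy in the gas phase. In the same comparison, set against B3LYP-D3(BJ)/def2-SVP, ωB97X-D/def2-SVP//B3LYP-D3(BJ)/def2-SVP raises the barrier, counted from the reactant at its lowest located minimum, by 7.0 kcal/mol, both in electronic energy in the gas phase.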